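`N#C[C:3]#[N+:6][O-:5].COC[C:2](C(C)(C)C)=[S:7]`

Notes to self: one reaction, four members, one place changed. The position that varies is the group on C3, and the groups tried there are cyano, bromo, chloro and hydrogen. The four reactants that carry it, in that order, are `N#C[C:3]#[N+:6][O-:5]`, `[O-:5][N+:6]#[C:3]Br`, `[O-:5][N+:6]#[C:3]Cl` and `[CH:3]#[N+:6][O-:5]`. Each has the chain C3, N6, O5, with C3 triple-bonded to N6, a formal positive charge on N6 and a formal negative charge on O5. The other reactant is the same throughout: `COC[C:2](=[S:7])C(C)(C)C`. Its C2 is double-bonded to S7 and also carries a tert-butyl group and a methoxymethyl group.

The cyano member serves as the drawn example: `N#C[C:3]#[N+:6][O-:5].COC[C:2](C(C)(C)C)=[S:7]>>COC[C@:2]1(C(C)(C)C)[O:5][N:6]=[C:3](C#N)[S:7]1`. Read across the arrow, two bonds form, C3-S7 and O5-C2. The sulfur end of the one molecule goes to the carbon end of the other, and the oxygen end goes to C2. S7-C2 drops to a single bond. C3-N6 is drawn triple on the left and double on the right. The formal charges on N6 and O5 are gone on the right. At the transition state the reacting atoms form a ring of five atoms. The product is drawn with a ring of five too, and going round it one meets O5, N6, C3, S7 and C2. C2 keeps its tert-butyl and methoxymethyl groups and now has O5 and S7 as neighbours in the ring, and the oxygen of the methoxymethyl group is no part of that ring.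

Now what differs. The varied group sits directly on C3, one of the two carbons that take a new bond, and it stays there: in the product C3 is the ring carbon between N6 and S7. No bond to that group forms or breaks in any member as drawn. Going by the atom attached to C3, the bromo and chloro members make one pair, each with a halogen atom there. The cyano member has a carbon there, which brings its own carbon-nitrogen triple bond, untouched on both sides of the arrow. The hydrogen member has a hydrogen there. Ring size at the transition state gives no grouping, as all four share the same five reacting atoms by label.

Open questions for later me: how high is the barrier in each member, and which other quantity changes from member to member along with it? One quantity at a time.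

Energies now. The setting, unless another is named: electronic energy, ωB97M-V/def2-TZVP//B3LYP-D3(BJ)/def2-SVP, the gas phase, with a barrier measured from the separated molecules. How high are the four barriers? In rising order of the barrier in electronic energy above the separated molecules at ωB97M-V/def2-TZVP//B3LYP-D3(BJ)/def2-SVP in the gas phase: the chloro member, -0.5 kcal/mol; the bromo member, 0.6 kcal/mol; the hydrogen member, 3.6 kcal/mol, and the cyano member, 4.3 kcal/mol, about the same. The calculation has a range of 4.8 kcal/mol between the lowest and the highest value of the barrier in electronic energy above the separated molecules at ωB97M-V/def2-TZVP//B3LYP-D3(BJ)/def2-SVP in the gas phase in the series.

Each member turns two separate molecules into one ring, and the energy of that change is the next quantity. In rising order of the reaction energy in electronic energy between the separate, relaxed molecules of the two sides at ωB97M-V/def2-TZVP//B3LYP-D3(BJ)/def2-SVP in the gas phase: the chloro member, -58.8 kcal/mol; the bromo member, -56.0 kcal/mol; the cyano member, -49.8 kcal/mol, and the hydrogen member, -49.0 kcal/mol, about the same. Does the reaction energy go along with the barrier here?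

Among the four members, in every pair that differs in both, the lower barrier in electronic energy above the separated molecules at ωB97M-V/def2-TZVP//B3LYP-D3(BJ)/def2-SVP in the gas phase goes with the lower reaction energy between the separate, relaxed molecules of the two sides.

Now a geometric quantity, the C3-S7 distance at the transition state. In rising order of the length of C3-S7 at the transition state: the hydrogen member, 2.45 Å, and the cyano member, 2.46 Å, about the same; the bromo member, 2.52 Å, and the chloro member, 2.55 Å, about the same. Does that distance go along with the barrier?

Among the four members, in every pair that differs in both, the lower barrier in electronic energy above the separated molecules at ωB97M-V/def2-TZVP//B3LYP-D3(BJ)/def2-SVP in the gas phase goes with the longer C3-S7 distance at the transition state; in one further pair the barrier differs though that distance does not.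

Bond orders are next. By bond order is meant the Wiberg bond order in the IAO basis, at B3LYP-D3(BJ)/def2-SVP. Where does the saddle point sit on the path? The transition state is early in all four members. How far have the two new bonds come at that point? In the calculation, the two forming bonds have made 17% of their change in bond order on average at the transition state of the chloro member, and the two forming bonds have made 19% of their change in bond order on average at the transition state of the bromo member. For the other two members, the two forming bonds have made 23% of their change in bond order on average at the transition state of the hydrogen member, and the two forming bonds have made 22% of their change in bond order on average at the transition state of the cyano member.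

The chloro member gets a separate look, bond by bond. C3-S7 has made 19% of its change in bond order at the transition state of the chloro member, and O5-C2 has made 16% of its change in bond order. Which of the two has come further there? At the transition state of the chloro member, C3-S7 and O5-C2 are about equally far along.

One quantity remains: how evenly do the bonds change in each member? The halogen pair comes out with a synchronicity of 0.92 at the transition state of the chloro member and a synchronicity of 0.92 at the transition state of the bromo member. The remaining pair has a synchronicity of 0.88 at the transition state of the hydrogen member and a synchronicity of 0.87 at the transition state of the cyano member.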